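`C[C@@:1](C(=O)C(F)(F)F)([CH2:2][CH:3]=[CH2:5])[CH:4]=[CH2:7]`

Before any barrier is quoted for this step, it has to be clear which step is meant. One bond forms, C5-C7, and one bond breaks, C2-C1. The starting molecule is `C[C@@:1](C(=O)C(F)(F)F)([CH2:2][CH:3]=[CH2:5])[CH:4]=[CH2:7]`. Its carbon C1 carries a methyl group, a trifluoroacetyl group, a vinyl group made of C4 and C7, and an allyl group made of C2, C3 and C5. The two terminal methylene carbons, C5 and C7, become joined, and C1 lets go of C2. Around these two events the double bonds move over. C3-C2 rises to a double bond and C1-C4 rises to a double bond. C5-C3 drops to a single bond and C4-C7 drops to a single bond. What comes out is `C/[C:1](C(=O)C(F)(F)F)=[CH:4]\[CH2:7][CH2:5][CH:3]=[CH2:2]`, in which the new double bond at C1 stands next to the carbonyl group. At the transition state the reacting atoms form a ring of six atoms, in a chair shape.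

So much can be read from the drawings. How high is the saddle point? And how high according to which description of the electrons? A number given alone says nothing until its terms are fixed. The terms come now: what follows is electronic energy at ωB97M-V/def2-TZVP on geometries from B3LYP-D3(BJ)/def2-SVP in the gas phase wherever nothing else is named, with each barrier counted from the reactant at its lowest located minimum.

On these terms the rearrangement has a 33.8 kcal/mol barrier in electronic energy above the reactant at its lowest located minimum at ωB97M-V/def2-TZVP//B3LYP-D3(BJ)/def2-SVP in the gas phase.

What happens to this number when the geometries stay as they are and only the level is exchanged? Set side by side, the barrier in electronic energy above the reactant at its lowest located minimum in the gas phase, always with the saddle point and the minima on both sides as optimised at B3LYP-D3(BJ)/def2-SVP, comes to 25.0 kcal/mol at B3LYP-D3(BJ)/def2-SVP, 24.6 kcal/mol at B3LYP-D3(BJ)/def2-TZVP, 28.0 kcal/mol at PBE0-D3(BJ)/def2-SVP, 33.4 kcal/mol at ωB97X-D/def2-TZVP and 33.8 kcal/mol at ωB97M-V/def2-TZVP.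

How does each of them stand against the level at which the geometries were optimised? Take the change of basis set alone to begin with: set against B3LYP-D3(BJ)/def2-SVP, B3LYP-D3(BJ)/def2-TZVP//B3LYP-D3(BJ)/def2-SVP moves the barrier, counted from the reactant at its lowest located minimum, by 0.5 kcal/mol, which counts as about the same, both in electronic energy in the gas phase. Next, another functional with the same basis set: set against B3LYP-D3(BJ)/def2-SVP, PBE0-D3(BJ)/def2-SVP//B3LYP-D3(BJ)/def2-SVP raises the barrier, counted from the reactant at its lowest located minimum, by 3.0 kcal/mol, both in electronic energy in the gas phase. Then a third functional: set against B3LYP-D3(BJ)/def2-SVP, ωB97X-D/def2-TZVP//B3LYP-D3(BJ)/def2-SVP raises the barrier, counted from the reactant at its lowest located minimum, by 8.4 kcal/mol, both in electronic energy in the gas phase.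

One more thing has to be asked. Does a surrounding medium alter the climb? For toluene there are two continuum descriptions. With one of them, going from the gas phase to a conductor-like polarizable continuum model of toluene at B3LYP-D3(BJ)/def2-SVP, in electronic energy, moves the barrier, counted from the reactant at its lowest located minimum, by 0.3 kcal/mol, which counts as about the same. With the other, going from the gas phase to the SMD (solvation model based on density) continuum model of toluene at B3LYP-D3(BJ)/def2-SVP, in electronic energy, moves the barrier, counted from the reactant at its lowest located minimum, by 0.4 kcal/mol, which counts as about the same. What of acetonitrile? In the conductor-like description, going from the gas phase to a conductor-like polarizable continuum model of acetonitrile at B3LYP-D3(BJ)/def2-SVP, in electronic energy, moves the barrier, counted from the reactant at its lowest located minimum, by 0.7 kcal/mol, which counts as about the same. In the density-based one, going from the gas phase to the SMD (solvation model based on density) continuum model of acetonitrile at B3LYP-D3(BJ)/def2-SVP, in electronic energy, moves the barrier, counted from the reactant at its lowest located minimum, by 0.7 kcal/mol, which counts as about the same.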